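The reaction as drawn is `Fc1ccc([N:5]=[N+:1]=[N-:6])cc1.COC(=O)C[C:4]#[C:8]C>>COC(=O)C[c:4]1[n:6][n:1][n:5](-c2ccc(F)cc2)[c:8]1C`. On the azide, N5 carries the fluorophenyl ring, N1 is the central nitrogen with the positive formal charge, and N6 is the terminal nitrogen with the negative one. On the alkyne, C8 carries a methyl group, and C4 carries a methylene group joined to the methyl ester group. The two new bonds are N5-C8 and N6-C4. The product ring has five atoms.

The step drawn here, read from left to right, is a 1,3-dipolar cycloaddition of an azide to an alkyne.

How high is the saddle point between these two molecules? Which number does its height take in each kind of energy, and from which starting point is it counted?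

Here the level is ωB97M-V/def2-TZVP//B3LYP-D3(BJ)/def2-SVP in the gas phase, energies are told in electronic energy and a barrier is measured from the separated molecules, save where something else is named. The climb to the saddle point comes out as a barrier of 18.8 kcal/mol at ωB97M-V/def2-TZVP//B3LYP-D3(BJ)/def2-SVP in the gas phase, in electronic energy, above the separated molecules.

Zero-point energy is the vibrational energy that a molecule retains even in its lowest vibrational state. Including this term, the step has a barrier of 19.5 kcal/mol at ωB97M-V/def2-TZVP//B3LYP-D3(BJ)/def2-SVP in the gas phase, in electronic energy with zero-point energy, above the separated molecules. Next comes a barrier of 19.1 kcal/mol at ωB97M-V/def2-TZVP//B3LYP-D3(BJ)/def2-SVP in the gas phase, in enthalpy, above the separated molecules. The barrier, counted from the separated molecules, moves by 0.3 kcal/mol when enthalpy takes the place of electronic energy at B3LYP-D3(BJ)/def2-SVP in the gas phase: the two values count as about the same.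

The next kind of energy brings the entropy term into the count. The calculation places the step at a barrier of 32.9 kcal/mol at ωB97M-V/def2-TZVP//B3LYP-D3(BJ)/def2-SVP in the gas phase, in free energy (harmonic, 1 atm), above the separated molecules. The barrier, counted from the separated molecules, rises by 14.1 kcal/mol when free energy (harmonic, 1 atm) takes the place of electronic energy at B3LYP-D3(BJ)/def2-SVP in the gas phase. A separate treatment of the low modes leads to a barrier of 33.7 kcal/mol at ωB97M-V/def2-TZVP//B3LYP-D3(BJ)/def2-SVP in the gas phase, in free energy (low modes after Grimme, 1 atm), above the separated molecules. A change of standard state then leads to a barrier of 31.8 kcal/mol at ωB97M-V/def2-TZVP//B3LYP-D3(BJ)/def2-SVP in the gas phase, in free energy (low modes after Grimme, 1 M), above the separated molecules. The same change applied to the harmonic treatment leads to a barrier of 31.0 kcal/mol at ωB97M-V/def2-TZVP//B3LYP-D3(BJ)/def2-SVP in the gas phase, in free energy (harmonic, 1 M), above the separated molecules.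

From where else can the count begin? Every figure so far starts from the two molecules apart. The climb to the same saddle point can also be quoted as a barrier of 24.1 kcal/mol at ωB97M-V/def2-TZVP//B3LYP-D3(BJ)/def2-SVP in the gas phase, in electronic energy, above the complex of the two partners. Its free-energy counterpart is a barrier of 25.7 kcal/mol at ωB97M-V/def2-TZVP//B3LYP-D3(BJ)/def2-SVP in the gas phase, in free energy (low modes after Grimme, 1 M), above the complex of the two partners.

Where does the step lead? The step shows a reaction energy of -65.0 kcal/mol at B3LYP-D3(BJ)/def2-SVP in the gas phase, in electronic energy, between the minima at the two ends of the path. It has a reaction energy of -67.9 kcal/mol at ωB97M-V/def2-TZVP//B3LYP-D3(BJ)/def2-SVP in the gas phase, in electronic energy, between the minima at the two ends of the path.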